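Which bonds have to be made and broken in `COc1ccc([C:1]#[N+:9][CH2-:4])cc1.FC(F)(F)C[C:6]#[CH:7]>>COc1ccc([C:1]2=[N:9][CH2:4][C:6](CC(F)(F)F)=[CH:7]2)cc1`, and how far is the barrier of this step corrected? As drawn, from left to right, this step is a 1,3-dipolar cycloaddition of a nitrile ylide to an alkyne.

Two bonds form, C1-C7 and C4-C6. No bond breaks outright; what the reactants give up is one bond from each of their two triple bonds. The nitrile ylide is a chain of three atoms, C1, N9 and C4. C1 carries a para-methoxyphenyl group and is triply bonded to N9, which bears the formal positive charge. C4 is a methylene end with two hydrogens and the formal negative charge, singly bonded to N9. The alkyne has its triple bond between C6 and C7. C7 carries a hydrogen, and C6 carries a trifluoroethyl group through that group's methylene carbon. The drawing pairs the ends in one way: the aryl-bearing end of the ylide joins the hydrogen-bearing alkyne carbon, and the methylene end of the ylide joins the alkyne carbon with the trifluoroethyl group.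

The product holds a new five-membered ring with one nitrogen in it. The triple bond C7-C6 drops to a double bond, now a ring bond. C1 is an imine carbon, double-bonded to N9 and single-bonded to C7, and C4 is a neutral ring methylene between N9 and C6. Neither formal charge remains.

B3LYP-D3(BJ)/def2-SVP for energies, geometries and harmonic frequencies alike, ideal gases at 298.15 K and 1 atm each; in this class two molecules meet at the saddle point, and barriers count from the separated molecules. The Gibbs free energy of activation is the electronic barrier plus the changes in zero-point energy and thermal enthalpy, plus the entropy term, which is minus the temperature times the change in entropy. This step's barrier goes from 4.5 kcal/mol in electronic energy to 16.2 kcal/mol in free energy: by +11.7 kcal/mol. Taken alone the entropy term amounts to +11.2 kcal/mol; joining two freely moving molecules into one unit at the saddle point trades translation and rotation for vibration. 167 of this class's steps give a median correction of +12.6 kcal/mol; their middle four fifths span +11.6 kcal/mol to +13.7 kcal/mol; the step told here lies inside that range. A margin of 1.1 kcal/mol around the electronic barrier plus 12.6 kcal/mol took in at least four in five of these steps: keep it for a further step. On this step the rule predicts 17.1 kcal/mol, the calculation finds 16.2 kcal/mol, 0.9 kcal/mol away, inside the margin.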